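Which bonds have to be made and broken in the step `COC(=O)[C@H:6]1[CH2:9][C@@H:3]2[CH:10]=[CH:1][C@H:2]1[CH:11]=[CH:4]2>>COC(=O)[CH:6]=[CH2:9].[cH:3]1[cH:10][cH:1][cH:2][cH:11][cH:4]1`, read from left to right?

As drawn, from left to right, this step is a retro-Diels-Alder loss of an alkene from a bicyclooctadiene to an arene.

C3-C9 and C2-C6 break, and these two single bonds are what joins the saturated two-carbon bridge C6-C9 to the bridgehead carbons C3 and C2. No bond forms between atoms that stand unbonded on the left: what is new on the product side is a change of bond type between atoms joined on both sides. C6-C9, a single bond in the reactant, rises to a double bond in the product alkene. That alkene is methyl acrylate, with the ester group on C6 and C9 as its methylene end. The other two bridges of the reactant are C10-C1 and C11-C4, each drawn as a double bond, and on the right they stand as ring bonds of benzene. The six ring carbons of that benzene are C1, C2, C3, C4, C10 and C11. C3-C10, C3-C4, C1-C2 and C2-C11, each drawn single in the reactant, gain double-bond character. In the reactant, C6 carries the methyl ester group and a hydrogen, C9 two hydrogens, and C2 and C3 one hydrogen each. C2, C3 and C6 are drawn as stereocentres in the reactant, and neither product has a stereocentre.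

In this class one molecule becomes two; both reaction energies are taken between the separate, relaxed molecules of the two sides, the reactant side's energy being taken off the product side's; energies, geometries and harmonic frequencies alike come from B3LYP-D3(BJ)/def2-SVP, gas phase. The correction of this step is -3.4 kcal/mol: its reaction energy is -5.9 kcal/mol in electronic energy and -9.3 kcal/mol with zero-point energy. Zero-point energy is what vibrations hold even at absolute zero; where one molecule splits, some of its vibrations turn into translation and rotation of the two parts, which takes from the product side's zero-point energy. Over all 8,144 computed steps in which one molecule becomes two, whatever their class, none larger than 24 non-hydrogen atoms, the median correction is -3.8 kcal/mol, four in five from -5.0 kcal/mol to -2.4 kcal/mol; where no class is known, take 3.8 kcal/mol off the electronic reaction energy and keep a margin of 1.4 kcal/mol. In this one class 149 steps are counted: median correction -4.4 kcal/mol, four fifths of them between -4.9 kcal/mol and -3.6 kcal/mol; this step lies over that range. The reaction energy with zero-point energy of a further step of this class is estimated by its electronic reaction energy less 4.4 kcal/mol, the margin being 0.8 kcal/mol, that range's farthest reach from its median; the margins told here describe the correction's spread, not the reaction energy's accuracy. On this step, by the count of molecules alone, -5.9 kcal/mol less 3.8 kcal/mol gives -9.7 kcal/mol, 0.4 kcal/mol from the computed -9.3 kcal/mol: inside the count's margin of 1.4 kcal/mol. The class's rule yields -5.9 kcal/mol less 4.4 kcal/mol, that is -10.3 kcal/mol, and leaves 1.0 kcal/mol to the computed -9.3 kcal/mol: outside the class's margin of 0.8 kcal/mol; on this step the rule by the count of molecules is the closer of the two.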